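I start from one drawing: `N#Cc1cccc([C:6]#[N+:9][O-:1])c1.C[C:2]#[C:3]CO>>C[c:2]1[c:6](-c2cccc(C#N)c2)[n:9][o:1][c:3]1CO`. The forecaster reasoned that the closing ring would be strongly stabilized. The forecaster concluded that the step would be very exothermic, and that this should push the transition state toward the reactant side. The forecaster expected an early transition state.

As drawn, from left to right, this step is a 1,3-dipolar cycloaddition of a nitrile oxide to an alkyne.

I read the atoms one by one. Partner A is `N#Cc1cccc([C:6]#[N+:9][O-:1])c1`, which bears O1, C6 and N9, and partner B is `C[C:2]#[C:3]CO`, which bears C2 and C3. C6 carries the aryl ring with its cyano group. C2 carries a methyl group. C3 carries a hydroxymethyl group. Two bonds must form: C6-C2 and O1-C3. The ring that closes has five atoms: C2, C3, O1, N9 and C6. That much is plain from the drawing.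

Now the forecaster's reasoning on the two new bonds. The forecaster reasoned that the carbon end of the nitrile oxide would engage ahead of the oxygen end, and more tightly. The forecaster expected C6-C2 to be the shorter of the two at the transition state, with O1-C3 lagging somewhat. It thought the hydroxymethyl group near the oxygen would add a small delay there.

Then its reasoning on the barrier. The forecaster reasoned that an internal alkyne should cost extra at both carbons. It thought the aryl group on C6 would improve the match slightly. The forecaster judged that these two effects should fix its barrier, counted from the complex of the two partners.

I turn to the calculation. The path runs in one stage.

I take the carbon-carbon bond. The optimised structure has a C6-C2 distance of 2.21 Å at the transition state. The forecast of 2.20 Å for C6-C2 turned out 0.01 Å too short, which counts as a hit. For scale, the path ends with a C6-C2 distance of 1.44 Å at the product end of the path.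

Now the carbon-oxygen bond. The same structure has an O1-C3 distance of 2.39 Å at the transition state. The forecast of 2.33 Å for O1-C3 turned out 0.06 Å too short, which counts as a hit. The finished ring carries an O1-C3 distance of 1.35 Å at the product end of the path.

Distances are done. I move on to bonding. How far have the bonds come? Charges are IAO charges and bond orders are Wiberg bond orders in the IAO basis, at B3LYP-D3(BJ)/def2-SVP. The new bonds appear as C6-C2 with a bond order of 0.27 at the transition state and O1-C3 with a bond order of 0.18. Inside the partners the same structure shows N9-O1 with a bond order of 1.39, C6-N9 with a bond order of 2.09 and C2-C3 with a bond order of 2.51. The two forming bonds have made 20% of their change in bond order on average. The blind forecast that the transition state would be early holds: this is an early transition state.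

What about charge? Partner B has given up 0.04 e of charge at the transition state, and partner A has taken up 0.04 e of charge at the transition state. I check the two alkyne carbons. For C2 the path opens with a charge of -0.04 e on C2 at the reactant end of the path, and the saddle region has a charge of -0.07 e on C2 at the transition state. For C3 the path opens with a charge of -0.09 e on C3 at the reactant end of the path, and the saddle region has a charge of -0.02 e on C3 at the transition state.

The orbitals come next. The gap from the HOMO of partner A to the LUMO of partner B at B3LYP-D3(BJ)/def2-SVP, 7.7 eV, is larger than the gap from the HOMO of partner B to the LUMO of partner A at B3LYP-D3(BJ)/def2-SVP, 4.7 eV.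

Now the energy. Unless something else is named, an energy here is an electronic energy at ωB97M-V/def2-TZVP on geometries from B3LYP-D3(BJ)/def2-SVP in the gas phase and a barrier is counted from the complex of the two partners. I begin with the cost of reshaping the partners. Partner A needs 20.1 kcal/mol of electronic energy to distort partner A into its transition-state shape at B3LYP-D3(BJ)/def2-SVP in the gas phase. Partner B needs 8.6 kcal/mol of electronic energy to distort partner B into its transition-state shape at B3LYP-D3(BJ)/def2-SVP in the gas phase. Against those stands an electronic interaction energy of -19.6 kcal/mol between the two distorted partners at the transition state at B3LYP-D3(BJ)/def2-SVP in the gas phase.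

I look at the far end of the path. There the calculation shows a -75.7 kcal/mol reaction energy in electronic energy between the minima at the two ends of the path at ωB97M-V/def2-TZVP//B3LYP-D3(BJ)/def2-SVP in the gas phase.

Two barriers remain. The separated molecules give a 9.0 kcal/mol barrier in electronic energy above the separated molecules at B3LYP-D3(BJ)/def2-SVP in the gas phase. How high is the climb from the complex? The step has a 22.4 kcal/mol barrier in electronic energy above the complex of the two partners at ωB97M-V/def2-TZVP//B3LYP-D3(BJ)/def2-SVP in the gas phase. The blind forecast of 14.5 kcal/mol for the barrier in electronic energy above the complex of the two partners at ωB97M-V/def2-TZVP//B3LYP-D3(BJ)/def2-SVP in the gas phase turned out 7.9 kcal/mol too low.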